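`C/[N+:7]([CH2-:5])=[CH:3]\C#N.Cl[C:6]#[CH:1]`

The reacting atoms carry a cyano group at C3 and a chlorine at C6, and the reaction as drawn is `C/[N+:7]([CH2-:5])=[CH:3]\C#N.Cl[C:6]#[CH:1]>>C[N:7]1[CH2:5][C:6](Cl)=[CH:1][C@@H:3]1C#N`. The step drawn here, read from left to right, is a 1,3-dipolar cycloaddition of an azomethine ylide to an alkyne. The ylide `C/[N+:7]([CH2-:5])=[CH:3]\C#N` is a chain of three atoms, C5, N7 and C3, with a formal negative charge on C5 and a formal positive charge on N7. C5 is a methylene end bearing two hydrogens, C3 bears one hydrogen and the cyano group, and N7 bears a methyl group. As drawn, N7 is joined to C5 by a single bond and to C3 by a double bond. The alkyne `Cl[C:6]#[CH:1]` has one hydrogen on C1 and the chlorine on C6, with a triple bond between these two carbons. Each end of the ylide meets one end of the alkyne: C3 bonds to C1, the carbon with the hydrogen, and C5 bonds to C6, the carbon with the chlorine. Thus C3-C1 forms and C5-C6 forms, two new bonds in all, and no bond breaks. C1-C6 drops to a double bond. The double bond between the nitrogen and the cyano-bearing carbon of the ylide is drawn single in the product, which carries no formal charge. The product `C[N:7]1[CH2:5][C:6](Cl)=[CH:1][C@@H:3]1C#N` holds a new five-membered ring of N7, C5, C6, C1 and C3. In this ring C3 is a stereocentre bearing its hydrogen and the cyano group, C6 bears the chlorine, C1 bears its hydrogen, and N7 is a neutral nitrogen with its methyl group. Counted from the complex of the two partners: electronic energies, gas phase, geometries from B3LYP-D3(BJ)/def2-SVP throughout. Counted from the separated molecules this step's barrier at B3LYP-D3(BJ)/def2-SVP is 0.0 kcal/mol: the two first bind to a complex 5.8 kcal/mol below them, and it is from that complex that the climb to the saddle point starts; so the barriers here count from it. The depth of the complex is no sharp number here: in a double-zeta basis close partners borrow each other's basis functions, and that lowers both the complex and the transition state by a few kcal/mol against the separated molecules. Between B3LYP-D3(BJ)/def2-SVP and B3LYP-D3(BJ)/def2-TZVP this step's barrier moves by +0.9 kcal/mol: from 5.8 kcal/mol to 6.7 kcal/mol. Eight of ten of the 137 steps of its class computed alike show a move between +0.2 kcal/mol and +1.4 kcal/mol, with a median of +0.9 kcal/mol: this step lies inside that span. Add the class's median to a barrier at B3LYP-D3(BJ)/def2-SVP: in eight of ten or more of these steps the sum lay within 0.7 kcal/mol of the barrier at B3LYP-D3(BJ)/def2-TZVP; on a next step of the class allow for as much. For this step too the sum came within the allowance: 6.7 kcal/mol, 0.0 kcal/mol from its barrier at B3LYP-D3(BJ)/def2-TZVP; with nothing added the two barriers lie 0.9 kcal/mol apart; this step is one of the 137 steps counted.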